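In `C[C:7](=[O:4])[C@H:8](c1ccccn1)[SiH:3](C)C>>C/[C:7]([O:4][SiH:3](C)C)=[CH:8]\c1ccccn1`, the carbon C8 on the left side carries four substituents: one hydrogen, a pyridine ring, the silicon Si3 and the carbonyl carbon C7. Si3 bears one hydrogen and two methyl groups, and C7 bears a methyl group and the doubly bonded oxygen O4.

The step drawn here, read from left to right, is a 1,3-shift of a silyl group from carbon to oxygen.

What is each molecule? The reactant is a methyl ketone with a drawn stereocentre at C8, and the pyridine ring is joined to C8 through the ring carbon next to the nitrogen. The product is a silyl enol ether with the same ring on the carbon end of its double bond.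

Which bonds are new, and which are gone? On the product side, Si3-O4 forms as a new bond, and Si3-C8 breaks. C8-C7 rises to a double bond. C7-O4 drops to a single bond.

What surrounds the reacting atoms on the product side? O4 links Si3 to C7. C8 has three substituents, the pyridine ring, one hydrogen and C7, and its stereocentre is gone. As drawn, the pyridine ring and the methyl group on C7 stand on the same side of the double bond.

By reaction energy is meant the difference between the reactant and the product, each at its lowest located minimum; the comparison is of electronic energies in the gas phase; the geometries come from B3LYP-D3(BJ)/def2-SVP and stay the same at both levels.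

For this step the calculation gives a reaction energy of -9.7 kcal/mol at B3LYP-D3(BJ)/def2-SVP and of -11.9 kcal/mol at B3LYP-D3(BJ)/def2-TZVP, a shift of -2.2 kcal/mol.

In this class, with 203 steps counted, the median shift is -2.5 kcal/mol, with eight of ten between -3.3 kcal/mol and -1.8 kcal/mol; among those counted, this step lies inside that span.

Given a further step of the class, the estimate of the reaction energy at B3LYP-D3(BJ)/def2-TZVP is the value at B3LYP-D3(BJ)/def2-SVP less 2.5 kcal/mol, with a margin of 0.8 kcal/mol, that span's farthest reach from its median; the margin tells how well the one level can stand in for the other in this class, not how accurate either is.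

Worked on this step, -9.7 kcal/mol less 2.5 kcal/mol makes -12.2 kcal/mol; the calculation at B3LYP-D3(BJ)/def2-TZVP has -11.9 kcal/mol; 0.3 kcal/mol apart, inside the margin.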